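`Fc1cc(F)cc(/[CH:7]=[CH:4]/[CH2:5][N:6]=[N+:3]=[N-:2])c1>>Fc1cc(F)cc([C@@H:7]([N:2]=[N+:3]=[N-:6])[CH:4]=[CH2:5])c1`

`CC(C)(C)/[CH:7]=[CH:4]/[CH2:5][N:6]=[N+:3]=[N-:2]>>CC(C)(C)[C@@H:7]([CH:4]=[CH2:5])[N:2]=[N+:3]=[N-:6]`

Read from left to right, both reactions drawn here are of one class: each is a [3,3]-sigmatropic shift of an allylic azide (Winstein rearrangement).

What stays the same in both reactions is the working part of the molecule: a three-carbon chain, C5, C4 and C7, with an azide on one end. In the 3,5-difluorophenyl member and the tert-butyl member alike, the starting material is a primary allylic azide. C5 is a methylene carbon that holds the azide through N6, C4 and C7 share the double bond, and the azide nitrogens run N6, N3, N2, with N2 as the free end. In the same step, N2-C7 forms and N6-C5 breaks, while C5-C4 rises to a double bond and C4-C7 drops to a single bond. The three nitrogens stay joined as a chain, which now hangs from C7 through N2, and N6 is the free end.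

One group is changed, and it sits directly on C7, an atom that gains a bond in this shift. The 3,5-difluorophenyl member has a benzene ring there, joined through one ring carbon, with a fluorine at each of the two meta positions. The tert-butyl member has a quaternary carbon there, bearing three methyl groups. Each product is a secondary allylic azide: C7 carries a hydrogen, the azide, a vinyl group and the changed group, and C5 is the methylene end of a terminal alkene.

Two barriers that lie 1.0 kcal/mol or less apart count as too close to call; the energies at both levels rest on the geometries optimised at B3LYP-D3(BJ)/def2-SVP; for either member a barrier is the height above the reactant at its lowest located minimum; electronic energy and the gas phase hold for every barrier here. At M06-2X/def2-TZVP one finds a barrier of 29.3 kcal/mol for the 3,5-difluorophenyl member and of 26.9 kcal/mol for the tert-butyl member; the gap is 2.4 kcal/mol, and the lower barrier is the tert-butyl member's. At ωB97M-V/def2-TZVP the barrier is 28.3 kcal/mol for the 3,5-difluorophenyl member and 26.3 kcal/mol for the tert-butyl member; the gap is 2.0 kcal/mol, and the lower barrier is the tert-butyl member's. With the change of level the 3,5-difluorophenyl member's barrier moves by -1.0 kcal/mol and the tert-butyl member's by -0.6 kcal/mol; taken as the tert-butyl member's barrier less the 3,5-difluorophenyl member's, the gap is -2.4 kcal/mol at M06-2X/def2-TZVP and -2.0 kcal/mol at ωB97M-V/def2-TZVP, a move of 0.4 kcal/mol. Taking the counted pairs of the class together, 106 pairs of 82 reactions, 0.9 kcal/mol is the median size of a barrier's move and 0.3 kcal/mol that of a gap's; eight of ten gaps move by 0.4 kcal/mol or less; among the 88 pairs with a called gap at M06-2X/def2-TZVP the order is the same at ωB97M-V/def2-TZVP for 88, the other way round for none and too close to call for none; this pair is one of those counted. With a further pair of the class in view, take the gap at M06-2X/def2-TZVP as the estimate of the gap at ωB97M-V/def2-TZVP, usually to within 0.4 kcal/mol; a barrier by itself moves by 0.9 kcal/mol in the median, at least twice as far as a gap (0.3 kcal/mol); these numbers are on the change of level alone, not on how true either level is. The gap of this pair moves by 0.4 kcal/mol, which lies within the 0.4 kcal/mol of eight in ten; the tert-butyl member has the lower barrier at M06-2X/def2-TZVP and at ωB97M-V/def2-TZVP alike: the order holds.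

How often such an estimate holds was counted on some computed cases of the class; for further cases it may hold less often.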